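`C=C/[CH:1]=[N+:5](/C)[O-:8].C/[CH:7]=[CH:4]/C>>C=C[C@H:1]1[N:5](C)[O:8][C@H:4](C)[C@H:7]1C`

`C=C/[CH:1]=[N+:5](/C)[O-:8].C/[CH:7]=[CH:4]/C(F)(F)F>>C=C[C@H:1]1[N:5](C)[O:8][C@H:4](C(F)(F)F)[C@H:7]1C`

Taken from left to right as drawn, each of the two reactions is a 1,3-dipolar cycloaddition of a nitrone to an alkene.

The single change between the two drawings is the group on C4: a methyl group in the methyl member, a trifluoromethyl group in the trifluoromethyl member. On the left-hand side of each reaction stand two separate molecules. One is the same nitrone in both members, with a double bond between C1 and N5, a positive formal charge on N5, a negative formal charge on O8, a methyl group on N5 and a vinyl group on C1. The other is an open-chain alkene with its double bond between C7 and C4 and a methyl group on C7. On the right-hand side of each reaction stands one molecule, built around a saturated ring of five atoms, C1, N5, O8, C4 and C7, with no formal charges. It has two bonds that the left-hand side lacks: C1-C7 forms and O8-C4 forms. C1-N5 drops to a single bond, and C7-C4 drops to a single bond. The changed group sits on C4 on both sides, directly on an atom whose bonds change: on the left-hand side on an alkene carbon, on the right-hand side on the ring carbon bonded to O8 and C7.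

Only the level changes; the reaction energies stay electronic and in the gas phase; at neither level is a structure relaxed again: reactants and products stand as optimised at B3LYP-D3(BJ)/def2-SVP; for both members the reaction energy is taken between the separate, relaxed molecules of the two sides, right-hand side less left-hand side; lower means more negative or less positive, and a lower member is named only where the two differ by more than 1.0 kcal/mol.

At B3LYP-D3(BJ)/def2-SVP the reaction energy of the methyl member is -24.1 kcal/mol and that of the trifluoromethyl member -23.3 kcal/mol: a difference of 0.8 kcal/mol, too close to call.

The methyl member's reaction energy at B3LYP-D3(BJ)/def2-TZVP amounts to -17.7 kcal/mol, the trifluoromethyl member's to -15.6 kcal/mol: the methyl member is lower in reaction energy by 2.1 kcal/mol.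

The trifluoromethyl member's reaction energy less the methyl member's equals the energy of an exchange on paper, in which the trifluoromethyl member's reaction runs forwards and the methyl member's backwards.

Between B3LYP-D3(BJ)/def2-SVP and B3LYP-D3(BJ)/def2-TZVP the shifts in reaction energy are +6.4 kcal/mol for the methyl member, +7.7 kcal/mol for the trifluoromethyl member; the difference between the two changes by 1.3 kcal/mol, from +0.8 kcal/mol to +2.1 kcal/mol.

The count for this class covers 542 pairs built from 654 reactions: one reaction energy shifts by 7.4 kcal/mol and a pair's difference by 0.6 kcal/mol (median sizes); in eight pairs out of ten the difference changes by 1.2 kcal/mol at most; ranking is possible at B3LYP-D3(BJ)/def2-SVP for 389 pairs: at B3LYP-D3(BJ)/def2-TZVP the ranking comes out the same in 358, opposite in none, too close to call in 31; this pair is one of the pairs counted for the class.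

On a further pair from this class, the difference at B3LYP-D3(BJ)/def2-SVP is kept as the estimate at B3LYP-D3(BJ)/def2-TZVP, with 1.2 kcal/mol either way covering eight cases out of ten; the lower member stays the lower in 358 of 389 pairs that can be ranked; single reaction energies are shifted at least twice as much, 7.4 kcal/mol against 0.6 kcal/mol in the median; agreement between the two settings is counted; the accuracy of either level is a separate matter.

The rule, applied to this pair, misses by 1.3 kcal/mol, outside the 1.2 kcal/mol allowed; and a ranking is possible at B3LYP-D3(BJ)/def2-TZVP (the methyl member lower) but not at B3LYP-D3(BJ)/def2-SVP.

How often such an estimate holds was counted on some computed cases of the class; for further cases it may hold less often.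

B3LYP-D3(BJ)/def2-TZVP puts the reaction energies too high: on the same geometries ωB97M-V/def2-TZVP gives -31.1 kcal/mol for the methyl member and -29.7 kcal/mol for the trifluoromethyl member.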